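`C[C:8]#[N+:3][S-:2].CC(=O)O[C:9]1=[CH:6]CCC1>>CC(=O)O[C@@:9]12CCC[C@@H:6]1[C:8](C)=[N:3][S:2]2`

`C[C:8]#[N+:3][S-:2].c1coc([C:9]2=[CH:6]CCC2)n1>>C[C:8]1=[N:3][S:2][C@:9]2(c3ncco3)CCC[C@H:6]12`

Each of the two reactions drawn here, read from left to right, is a 1,3-dipolar cycloaddition of a nitrile sulfide to an alkene.

The single change between the two structures is the group on C9: an acetoxy group, bound through its ester oxygen, in the acetoxy member, and an oxazol-2-yl group, bound through the ring carbon that lies between oxygen and nitrogen, in the oxazol-2-yl member. The nitrile sulfide is acetonitrile sulfide in both, with a methyl group on C8, a formal positive charge on N3 and a formal negative charge on the terminal S2; C8-N3 is drawn as a triple bond. The alkene in each member is a cyclopentene whose ring double bond joins C9 to C6, and C6 carries one hydrogen. In both members, C8-C6 and S2-C9 form, and no bond breaks as drawn. C6-C9 drops to a single bond, and C8-N3 is drawn as a double bond in the product. The changed group stands directly on C9, an atom that gains a bond, and next to C6. Each product is a bicycle, a five-membered dihydroisothiazole ring fused to a cyclopentane ring. The new ring runs through S2, N3, C8, C6 and C9 and shares C6-C9 with the carbocycle; the methyl group stays on C8.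

Both kinds of energy are asked on one set of geometries, optimised at B3LYP-D3(BJ)/def2-SVP, with the harmonic frequencies from there; a gap is called only where it is larger than 1.0 kcal/mol; the two barriers have one kind of zero: the separated molecules; the level and the medium stay the same throughout: B3LYP-D3(BJ)/def2-SVP, in the gas phase; a zero-point-corrected energy holds the electronic energy and the zero-point energy of the harmonic vibrations.

The barriers in electronic energy are 6.8 kcal/mol for the acetoxy member and 2.8 kcal/mol for the oxazol-2-yl member: the two lie 4.0 kcal/mol apart, and the oxazol-2-yl member has the lower barrier.

For the acetoxy member the barrier in the zero-point-corrected energy is 7.7 kcal/mol, for the oxazol-2-yl member it is 3.7 kcal/mol; the oxazol-2-yl member's is the lower by 4.0 kcal/mol.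

Going from electronic energy to the zero-point-corrected energy, the barrier of the acetoxy member moves by +0.9 kcal/mol, that of the oxazol-2-yl member by +0.9 kcal/mol: taken as the oxazol-2-yl member's barrier less the acetoxy member's, the gap is -4.0 kcal/mol before the change and after, no move to the tenth.

Across 522 counted pairs of 364 reactions in this class, by size, the median move is 1.1 kcal/mol for a barrier and 0.1 kcal/mol for a gap, and eight gaps of ten move by 0.3 kcal/mol or less; among the 284 pairs with a called gap in electronic energy the order is the same in the zero-point-corrected energy for 270, the other way round for none and too close to call for 14; this pair is among those counted.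

As for a further pair of this class, the estimate of the gap in the zero-point-corrected energy is the gap in electronic energy, to within 0.3 kcal/mol in eight cases of ten; the barriers themselves move at least twice as far: 1.1 kcal/mol in the median against 0.1 kcal/mol; how true the harmonic treatment is lies outside these numbers.

The gap of this pair moves by 0.0 kcal/mol, which lies within the 0.3 kcal/mol of eight in ten; and the order stands: the lower barrier is the oxazol-2-yl member's in electronic energy and in the zero-point-corrected energy.

How often such an estimate holds was counted on some computed cases of the class; for further cases it may hold less often.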